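Here is today's case, and I want you to start with the groups around the reacting atoms: `CO[C:9](=O)[CH-:2][N+:6](C)(C)[CH2:5][C:7](OC(F)(F)F)=[CH2:3]>>CO[C:9](=O)[C@H:2]([CH2:3][C:7](OC(F)(F)F)=[CH2:5])[N:6](C)C`. Take the left-hand side. C2 carries the minus sign and sits between two neighbours: C9, the carbonyl carbon of the methyl ester group, and N6, which carries the plus sign and two methyl groups. N6 is also bonded to C5, a methylene carbon. C5 is bonded to C7, and C7 bears the trifluoromethoxy group. C7 is double-bonded to C3, a methylene end. So if you read along the chain from C2, you pass N6, C5, C7 and C3.

Now the right-hand side. C2 is still bonded to C9 and to N6, and N6 still has its two methyl groups, but the plus and minus signs are gone. C2 now has C3 as a neighbour, N6 has parted from C5, and the trifluoromethoxy group stays on C7. What must change, then? C3-C2 forms and C5-N6 breaks. C7-C5 rises to a double bond, and C3-C7 drops to a single bond. The step drawn here, read from left to right, is a [2,3]-sigmatropic rearrangement of an allylic sulfonium or ammonium ylide.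

The drawing leaves three things open for the calculation: the height of the barrier, the place of the transition state along the path, and the timing of the two drawn bond changes. From here on, read every energy as electronic energy at B3LYP-D3(BJ)/def2-SVP in the gas phase unless the sentence names something else, and every barrier as measured from the minimum at the reactant end of the path. For the bonds, charges are IAO charges and bond orders are Wiberg bond orders in the IAO basis.

Where does the transition state lie? The transition state comes at 13% of the stretch of the path in which the bonds change. And how high is it? The climb comes out as a 3.9 kcal/mol barrier above the minimum at the reactant end of the path, in electronic energy at B3LYP-D3(BJ)/def2-SVP in the gas phase. Next to it stands a 10.7 kcal/mol barrier above the minimum at the reactant end of the path, in electronic energy at ωB97M-V/def2-TZVP//B3LYP-D3(BJ)/def2-SVP in the gas phase.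

Now put your finger on C3 and C2, then on C5 and N6: the point at 13% of the stretch of the path in which the bonds change has an electronic energy at B3LYP-D3(BJ)/def2-SVP in the gas phase of 3.9 kcal/mol above the minimum at the reactant end of the path, with 3.02 Å for C3-C2 (bond order 0.08), 1.86 Å for C5-N6 (0.58).

Do those two bonds change together, or one after the other? Along the path C3-C2 lags behind C5-N6. You can put figures on that: C5-N6 reaches half of its change at 21% of the stretch of the path in which the bonds change, and C3-C2 reaches half of its change at 68% of that stretch. Along the path the bonds change in one stage.

Look again at C3 with C2 and at C5 with N6: the point at 51% of the stretch of the path in which the bonds change has an electronic energy at B3LYP-D3(BJ)/def2-SVP in the gas phase of 4.1 kcal/mol below the minimum at the reactant end of the path, with 2.54 Å for C3-C2 (bond order 0.30), 2.46 Å for C5-N6 (0.16).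

The path goes on beyond the point at 51% of that stretch: the energy there is still 38.0 kcal/mol above the minimum at the product end of the path. The step as drawn comes out with a -42.1 kcal/mol reaction energy between the minima at the two ends of the path, in electronic energy at B3LYP-D3(BJ)/def2-SVP in the gas phase.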